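Which bonds have to be made and broken, and between which labelled atoms? The step as drawn is `O=[N+]([O-])c1ccc(/[CH:1]=[CH:3]/[CH:7]=[CH:6]\[CH:4]=[CH2:2])cc1>>O=[N+]([O-])c1ccc([C@@H:1]2[CH2:2][CH:4]=[CH:6][CH:7]=[CH:3]2)cc1`. The step drawn here, read from left to right, is a 6 pi electrocyclic ring closure.

One bond has to be made: C2-C1 forms, and it is a new bond between the two ends of a carbon chain. No bond between two atoms is lost as drawn. The other five changes are changes of bond order.

Which bonds are these? C4-C6 rises to a double bond. C7-C3 rises to a double bond as well. C2-C4 drops to a single bond, C6-C7 drops to a single bond, and C3-C1 drops to a single bond.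

What is the reactant? It is an open chain of six carbons, read in the order C1, C3, C7, C6, C4, C2, with three double bonds in conjugation and single bonds between them. The double bond at C1 is drawn trans, and the central one, between C6 and C7, is drawn cis.

What sits at the reacting atoms? C2 is a methylene end and bears two hydrogens. C3, C7, C6 and C4 bear one hydrogen each. C1 bears one hydrogen and a benzene ring, and that ring carries a nitro group in the para position, drawn with a formal plus charge on nitrogen and a formal minus charge on one oxygen.

What is new in the product? A six-membered carbon ring has closed, a cyclohexadiene. C1 is now a ring carbon with four single bonds, bearing its hydrogen and the nitrophenyl group, and it is drawn as a stereocentre. C2 is now a ring methylene.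

Gas phase, electronic energies, barriers from the reactant at its lowest located minimum; the geometries come from B3LYP-D3(BJ)/def2-SVP. Between M06-2X/def2-TZVP and ωB97M-V/def2-TZVP this step's barrier moves by -0.7 kcal/mol: from 29.9 kcal/mol to 29.2 kcal/mol. Of its class 171 steps are computed alike: for them that move has a median of -0.4 kcal/mol, and eight of ten lie between -1.0 kcal/mol and +0.2 kcal/mol: this step lies inside that span. A small median move, -0.4 kcal/mol: on a next step of this class computed alike allow for 0.6 kcal/mol around the barrier at M06-2X/def2-TZVP with the median added: so near the sum came to the barrier at ωB97M-V/def2-TZVP in eight of ten or more of these steps. This step's own sum, 29.5 kcal/mol, misses its barrier at ωB97M-V/def2-TZVP by 0.3 kcal/mol: within the allowance.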